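Two new bonds have to be made in `CC[N+:3](=[CH2:5])[O-:9].C/[N:1]=[CH:6]/CC(F)F>>CC[N:3]1[CH2:5][N:1](C)[C@@H:6](CC(F)F)[O:9]1`: C5-N1 and O9-C6.

As drawn, from left to right, this step is a 1,3-dipolar cycloaddition of a nitrone to an imine.

Take the partners one at a time. The nitrone, `CC[N+:3](=[CH2:5])[O-:9]`, offers three reacting atoms in a row: C5, N3 and O9. C5 is a bare methylene end, double-bonded to N3, with two hydrogens and no other group on it. N3 carries the formal positive charge and an ethyl group. O9 carries the formal negative charge and has no further group. The imine, `C/[N:1]=[CH:6]/CC(F)F`, brings two reacting atoms, N1 and C6, joined by a double bond. N1 bears a methyl group. C6 bears one hydrogen and a difluoroethyl chain: the carbon next to C6 is a methylene, and the carbon beyond it holds two fluorine atoms and one hydrogen.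

Now the changes, as a chemist tallies them on a drawing. C5-N1 forms, joining the carbon end of the nitrone to the imine nitrogen. O9-C6 forms, joining the nitrone oxygen to the imine carbon. Both belong to the same step. Nothing comes apart as drawn: every pair of atoms bonded in the two starting molecules is still bonded in the product. C5-N3 drops to a single bond, and N1-C6 drops to a single bond. N3 and O9 remain joined, and their formal charges are gone.

The product, `CC[N:3]1[CH2:5][N:1](C)[C@@H:6](CC(F)F)[O:9]1`, is a neutral molecule with a ring of five atoms. Read round the ring, the atoms run N3, C5, N1, C6, O9 and back to N3. C5 now stands between two nitrogens, and C6 stands between N1 and O9. The ethyl group remains on N3, the methyl group on N1 and the difluoroethyl chain on C6. C6 now carries four different groups: hydrogen, the chain, N1 and O9. It is drawn as a stereocentre.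

At the saddle point the reacting atoms form a ring of five atoms, and the transition state is endo.

A bond's progress is the share made of its change in Wiberg bond order from end to end of the path; the energies, electronic, in the gas phase, at B3LYP-D3(BJ)/def2-SVP, count from the complex of the two partners.

This step's barrier is 12.6 kcal/mol and its reaction energy -14.3 kcal/mol.

The saddle point in numbers: C5-N1 1.93 Å (bond order 0.46) and O9-C6 2.19 Å (bond order 0.30).

The 62 steps of its class, computed alike, have a median of 44% for how far the two forming bonds have come at the saddle point, and eight of ten lie between 41% and 47%; here it is 39% on the mean: this step lies under the lower end of that span.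

Cut in two at their median reaction energy, -12.4 kcal/mol, these steps part so: the more downhill half has its saddle points at a median of 43%, the other half at 45%: in this class the bonds have come less far at the saddle points of the more downhill steps; this step is of the more downhill half.

Three classes, computed alike and ordered by their median reaction energies, each with that median and, behind it, the median of how far the bonds have come at its saddle points: 70 steps of the kind a diimide reduction of an alkyne: -89.3 kcal/mol, 15%; this step's own class, 62 steps: -12.4 kcal/mol, 44%; 47 steps of the kind a [3,3]-sigmatropic shift of an allylic azide (Winstein rearrangement): +3.7 kcal/mol, 53%.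

In this step's class the bonds have come within 3 points of the class's median in eight of ten or more of the steps: so much to allow for on a next step of the class; less far the more downhill that next step is.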